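Student: When `[BH3-:8][NH3+:7].N#Cc1cccc([C:9](C2CC2)=[O:3])c1>>[BH2:8][NH2:7].N#Cc1cccc([C@@H:9](C2CC2)[OH:3])c1` runs, which bonds change, how far has each come at the transition state, and how high is the barrier?

Tutor: Begin with the drawing. C9 carries a cyclopropyl group and an aryl ring, and that ring bears a cyano group in the meta position. C9 is doubly bonded to O3. In the other molecule B8 and N7 are joined to each other, with a formal negative charge on B8 and a formal positive charge on N7. H8 sits on B8 and H7 sits on N7, and each of these two atoms bears two further hydrogens. Partner A is `[BH3-:8][NH3+:7]`, which bears H7, H8, N7 and B8, and partner B is `N#Cc1cccc([C:9](=[O:3])C2CC2)c1`, which bears O3 and C9. The step drawn here, read from left to right, is a transfer of two hydrogens from an amine borane to a carbonyl group.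

Now count the changes. Two bonds must form, H7-O3 and H8-C9. Two must break, H7-N7 and B8-H8. C9-O3 drops to a single bond. So H7 leaves N7 for O3, and H8 leaves B8 for C9.

What can one reason out before any calculation? From these structures the forecaster reasoned that the delivery of H8 to C9 was the electron-demanding part. It reasoned that boron was a weak hydride donor, so B8-H8 should be stretched before C9 accepted the pair. N7 would need to loosen its hold on H7 only enough to begin protonating O3. The forecaster expected the transfer of H7 to trail, and it pictured H7-O3 still long at the saddle point. The forecaster concluded that B8-H8 would be further along than H7-O3. For the barrier, the cyano group should make C9 more electrophilic and ease the attack. The forecaster thought that the aryl ring and the cyclopropyl group would steady the ketone by conjugation and push the barrier back up. The forecaster judged that an aryl ketone would be a sluggish partner for a gas-phase transfer with no catalyst.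

Now to the saddle point, which has a single imaginary frequency of 809i cm-1. The optimised structure has H7-O3 at 1.34 Å and H8-C9 at 1.39 Å and H7-N7 at 1.16 Å and B8-H8 at 1.37 Å at the transition state. The forecast of 1.50 Å for H7-O3 came out 0.16 Å too long. On the boron side, the forecast of 1.40 Å for B8-H8 came out 0.03 Å too long, which counts as a hit. The two breaking bonds start from B8-H8 measuring 1.23 Å at the reactant end of the path and H7-N7 measuring 1.03 Å.

The charges are IAO charges and the bond orders are of Wiberg's kind, in the IAO basis, at B3LYP-D3(BJ)/def2-SVP. With that settled, how far has each bond come? B8-H8 stands at 48% of its change in bond order at the transition state, while H7-O3 stands at 32% of its change in bond order. The blind forecast that B8-H8 would be further along than H7-O3 at the transition state holds: at the transition state, B8-H8 is further along than H7-O3. Around H8, at the transition state, B8-H8 and H8-C9 are about equally far along. Around H7, H7-O3 and H7-N7 are about equally far along at the transition state, and along the path H7-O3 and H7-N7 change together.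

Where does that leave the saddle point? On average the four forming and breaking bonds stand at 39% of their change in bond order at the transition state, and this is an early transition state. The path has a single stage.

Which partner gives up electrons on the way there? Partner A has given up 0.27 e of charge at the transition state, and partner B has taken up 0.27 e of charge at the transition state.

Now the energies. What follows is electronic energy at PBE0-D3(BJ)/def2-TZVP on geometries from B3LYP-D3(BJ)/def2-SVP in the gas phase wherever nothing else is named, with each barrier counted from the separated molecules. Bending each partner into shape has its price, and the electronic distortion energy of partner A at B3LYP-D3(BJ)/def2-SVP in the gas phase, 22.0 kcal/mol, is larger than that of partner B, 16.6 kcal/mol. Set against these costs is an electronic interaction energy of -36.4 kcal/mol between the two distorted partners at the transition state at B3LYP-D3(BJ)/def2-SVP in the gas phase. For the step as a whole, the calculation arrives at a 2.4 kcal/mol barrier in electronic energy above the separated molecules at PBE0-D3(BJ)/def2-TZVP//B3LYP-D3(BJ)/def2-SVP in the gas phase. The blind forecast of 22.0 kcal/mol for the barrier in electronic energy above the separated molecules at PBE0-D3(BJ)/def2-TZVP//B3LYP-D3(BJ)/def2-SVP in the gas phase came out 19.6 kcal/mol too high. The step ends at a -16.0 kcal/mol reaction energy in electronic energy between the separate, relaxed molecules of the two sides at PBE0-D3(BJ)/def2-TZVP//B3LYP-D3(BJ)/def2-SVP in the gas phase.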